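In `[CH2:8]=[N+:6]=[N-:4].Fc1cc(F)cc([C:5]#[N:7])c1>>Fc1cc(F)cc([C:5]2=[N:7][N:4]=[N:6][CH2:8]2)c1`, C8 carries two hydrogens and has N6 as its one other neighbour, while C5 carries a phenyl ring with two fluorine atoms, each meta to C5, and its partner N7 carries nothing further. The step drawn here, read from left to right, is a 1,3-dipolar cycloaddition of a diazo compound to a nitrile.

What are the two molecules on the left? `[CH2:8]=[N+:6]=[N-:4]` is diazomethane, a chain of C8, N6 and N4 with a formal positive charge on N6 and a formal negative charge on N4. `[N:7]#[C:5]c1cc(F)cc(F)c1` is the nitrile, its cyano group made of C5 triple-bonded to N7.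

What stands on the right? `Fc1cc(F)cc([C:5]2=[N:7][N:4]=[N:6][CH2:8]2)c1` is one neutral molecule built on a five-membered ring of two carbons and three nitrogens, with N7, N4 and N6 in a row between C5 and C8.

Which bonds are new? C8-C5 forms between the methylene end of diazomethane and the nitrile carbon. N4-N7 forms between the terminal nitrogen of diazomethane and the nitrile nitrogen.

Which bonds are gone? The drawing shows none broken. C8-N6 drops to a single bond, and C5-N7 drops to a double bond.

A reaction energy is the difference between the separate, relaxed molecules of the two sides; the two levels differ in how the energy is computed, not in the structures: the geometries are those of B3LYP-D3(BJ)/def2-SVP; electronic energies in the gas phase are used throughout. This step's reaction energy reads -14.7 kcal/mol at B3LYP-D3(BJ)/def2-SVP and -10.8 kcal/mol at B3LYP-D3(BJ)/def2-TZVP: a shift of +3.9 kcal/mol. Among the 63 steps counted for this class, the median shift is +4.6 kcal/mol, with eight of ten between +3.6 kcal/mol and +6.5 kcal/mol; this step is among those counted and lies inside that span. For a further step in this class, the class's rule gives that step's reaction energy at B3LYP-D3(BJ)/def2-TZVP as the one at B3LYP-D3(BJ)/def2-SVP plus 4.6 kcal/mol, give or take 1.9 kcal/mol, that span's farthest reach from its median; what the margin covers is the shift's spread among the counted steps, not the error of either level. On this step: -14.7 kcal/mol plus 4.6 kcal/mol gives -10.1 kcal/mol; at B3LYP-D3(BJ)/def2-TZVP the calculation gives -10.8 kcal/mol, 0.7 kcal/mol away, inside the margin.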